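In `Cl/[CH:7]=[CH:6]\[CH:5]=[CH2:2].N#C[C:3]#[CH:4]>>N#C[C:3]1=[CH:4][C@@H:7](Cl)[CH:6]=[CH:5][CH2:2]1`, the bonds to be made are C2-C3 and C7-C4, and four other bonds, C2-C5, C5-C6, C6-C7 and C3-C4, change their order. As drawn, from left to right, this step is a Diels-Alder reaction with an alkyne as the dienophile.

What are the two molecules? The diene `[CH2:2]=[CH:5]/[CH:6]=[CH:7]\Cl` is a chain of four carbons, C2, C5, C6 and C7, with double bonds C2-C5 and C6-C7 joined through the single bond C5-C6. C2 is a methylene end, C5 and C6 bear one hydrogen each, and C7 bears chlorine and one hydrogen. Chlorine and C5 stand on the same side of the C6-C7 double bond. The alkyne `[CH:4]#[C:3]C#N` has the triple bond C3-C4, with the cyano group on C3 and one hydrogen on C4.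

Which end of the diene meets which end of the alkyne? The new bond C2-C3 joins the methylene end to the carbon with the cyano group. The new bond C7-C4 joins the end with the chlorine to the carbon with the hydrogen. At the saddle point the reacting atoms C2, C3, C4, C7, C6 and C5 form a ring of six.

What becomes of the other four bonds? C2-C5 drops to a single bond, and C6-C7 drops to a single bond. C5-C6 rises to a double bond. C3-C4, a triple bond in the alkyne, is a double bond in the product. Each of the four keeps its two atoms joined, and the chlorine and the cyano group keep their carbons.

What is new in the product `N#C[C:3]1=[CH:4][C@@H:7](Cl)[CH:6]=[CH:5][CH2:2]1`? It has a six-membered carbon ring with the double bonds C3-C4 and C5-C6. C7 is now a stereocentre, bearing chlorine, one hydrogen and two ring carbons.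

Counted from the separated molecules; in this class two molecules meet at the saddle point; all at B3LYP-D3(BJ)/def2-SVP in the gas phase, the geometries and harmonic frequencies too. The energy that vibrations keep at absolute zero, the zero-point energy, differs between starting point and saddle point: that difference is added. A correction of +1.0 kcal/mol leads from 19.9 kcal/mol in electronic energy to 20.9 kcal/mol with zero-point energy. In the 78 reactions counted for this class the median correction is +1.0 kcal/mol, four in five from +0.6 kcal/mol to +1.2 kcal/mol. Adding 1.0 kcal/mol to the electronic barrier of each of these reactions gave the one with zero-point energy to within 0.4 kcal/mol in at least four cases in five: the margin to keep. For this reaction the sum is 20.9 kcal/mol, the computed barrier 20.9 kcal/mol: a gap of 0.0 kcal/mol, inside the margin.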